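What exactly changes in this step, atom by atom?

Read the groups off the reaction as drawn, `COC(=O)[C@@:2]12C[C@@H](OC(C)=O)[C@@H:8]([CH:6]=[CH:9]1)[O:4][C:3]2=O>>COC(=O)[C:2]1=[CH:9][CH:6]=[CH:8][C@H](OC(C)=O)C1.O=[C:3]=[O:4]`: C2 carries a methyl ester group and is bonded to C3, the carbonyl carbon of a lactone, while C8 bears one hydrogen and lies next to the ring carbon with the acetoxy group.

The step drawn here, read from left to right, is a retro-Diels-Alder loss of carbon dioxide from the bicyclic adduct of a 2-pyrone and an alkene.

The reactant on the left is a bicyclic lactone with C2 and C8 as its bridgeheads. Three bridges join them. The lactone bridge runs from C2 through C3 and O4 to C8. The alkene bridge runs from C2 through C9 and C6 to C8, with the double bond between C9 and C6. The third bridge runs from C2 through a methylene carbon and the acetoxy-bearing carbon to C8.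

On the right stand two molecules. One is carbon dioxide, built from C3, O4 and the carbonyl oxygen of the lactone. The other is a cyclohexadiene whose ring holds C2, C9, C6, C8, the acetoxy-bearing carbon and the methylene carbon.

C2-C3 breaks. C8-O4 breaks. Between atoms that were apart in the reactant, no bond is new. C2-C9 rises to a double bond. C6-C8 rises to a double bond. C9-C6 drops to a single bond. O4-C3 rises to a double bond. C2 and C8 are stereocentres in the reactant as drawn, and both are alkene carbons in the cyclohexadiene, with the ester group on C2 and one hydrogen on C8.

The comparison is of electronic energies in the gas phase; by reaction energy is meant the difference between the separate, relaxed molecules of the two sides; one set of geometries, optimised at B3LYP-D3(BJ)/def2-SVP, serves both levels. This step's reaction energy is -15.7 kcal/mol at B3LYP/def2-SVP and -8.8 kcal/mol at B3LYP-D3(BJ)/def2-SVP: the reaction energy shifts by +6.9 kcal/mol. Among the 384 steps counted for this class, the shift has its median at +6.2 kcal/mol; +5.5 kcal/mol to +7.2 kcal/mol holds eight of ten; among those counted, this step lies inside that span. As to a further step of the class, its reaction energy at B3LYP/def2-SVP plus 6.2 kcal/mol stands for the one at B3LYP-D3(BJ)/def2-SVP, give or take 1.0 kcal/mol, as far as that span reaches from the median; it is the shift's spread that the margin measures: how near either level comes to the true value is another matter. For this step the rule yields -15.7 kcal/mol plus 6.2 kcal/mol, that is -9.5 kcal/mol; at B3LYP-D3(BJ)/def2-SVP the calculation gives -8.8 kcal/mol; the two values lie 0.7 kcal/mol apart, inside the margin.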